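Which groups sit on the reacting atoms is read from the drawing: `C=C[C:9]#[N+:3][O-:1].C1C[C:5](=[O:6])C1>>C=C[C:9]1=[N:3][O:1][C:5]2(CCC2)[O:6]1`.

As drawn, from left to right, this step is a 1,3-dipolar cycloaddition of a nitrile oxide to a carbonyl group.

What are the two molecules on the left? The nitrile oxide `C=C[C:9]#[N+:3][O-:1]` carries a vinyl group on C9, the carbon of its triple bond to N3. N3 bears a formal plus charge, and O1, bonded to it, a formal minus charge. The other molecule, `[O:6]=[C:5]1CCC1`, is cyclobutanone: C5 is the carbonyl carbon, double-bonded to O6, and it is a member of a four-membered ring of carbon atoms.

What stands on the right? One molecule, `C=C[C:9]1=[N:3][O:1][C:5]2(CCC2)[O:6]1`, with no formal charge on any atom. C9, N3, O1, C5 and O6 make up a five-membered ring. C5 belongs to that ring and to the four-membered ring as well, as a spiro centre.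

Which bonds are new? Two bonds form. C9-O6 joins the nitrile carbon to the carbonyl oxygen, and O1-C5 joins the oxide oxygen to the carbonyl carbon.

Which bonds are gone? No link between two atoms is lost outright. C9-N3, a triple bond on the left, is a double bond on the right. O6-C5 drops to a single bond.

Throughout this class two molecules become one; both reaction energies are differences between the separate, relaxed molecules of the two sides, product side less reactant side; everything here is at B3LYP-D3(BJ)/def2-SVP in the gas phase, the geometries and harmonic frequencies too; the free energies refer to 298.15 K and to ideal gases at 1 atm each; by the entropy term is meant minus the temperature times the step's change of entropy: plus where entropy falls, minus where it rises.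

This step's reaction energy is -32.6 kcal/mol in electronic energy and -15.2 kcal/mol in free energy: a correction of +17.4 kcal/mol.

+14.6 kcal/mol is the entropy term by itself: two freely moving molecules have become one, which trades translation and rotation for vibration; zero-point energy and thermal enthalpy make up the other +2.8 kcal/mol of the correction.

Class aside, over 30,148 computed steps in which two molecules become one, none larger than 28 non-hydrogen atoms, the corrections centre on a median of +18.1 kcal/mol, with four in five between +16.0 kcal/mol and +19.8 kcal/mol; a step of an unknown class can go by the rule by the count of molecules: add 18.1 kcal/mol to its electronic reaction energy, with a margin of 2.1 kcal/mol. The margin is too narrow for some kinds of joining, though, whose correction is only about 15 kcal/mol.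

Within the class, over 75 counted steps, the correction has its median at +17.4 kcal/mol; +16.2 kcal/mol to +18.4 kcal/mol holds four of five; the step told here stands inside that range.

The class's own rule puts the reaction energy in free energy of a further step of the class at its electronic reaction energy plus 17.4 kcal/mol, margin 1.2 kcal/mol, the greatest distance from the median inside that range; at least four in five of the counted steps lie within it; the two margins come from how far the corrections scatter; the error of the level itself is in neither.

The rule by the count of molecules, worked on this step, gives -14.5 kcal/mol where the calculation has -15.2 kcal/mol: 0.7 kcal/mol apart, inside that rule's margin of 2.1 kcal/mol.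

With the class's median, -32.6 kcal/mol plus 17.4 kcal/mol, the estimate for this step, -15.2 kcal/mol, meets the computed value to the tenth; on this step the class's rule is the closer of the two.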